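Which groups sit on the reacting atoms of `O=[N+]([O-])c1ccc(/[CH:9]=[CH:5]/[O:6][CH2:7][C:1]#[CH:3])cc1>>O=[N+]([O-])c1ccc([C@H:9]([CH:3]=[C:1]=[CH2:7])[CH:5]=[O:6])cc1`? C9 carries one hydrogen and a benzene ring with a nitro group at the para position. C9 is doubly bonded to C5, and C5 carries one hydrogen and the ether oxygen O6. On the other side of O6 stands the methylene carbon C7. C7 is bonded to the alkyne carbon C1, which is triply bonded to the terminal carbon C3. One oxygen thus holds a vinyl group and a propargyl group, and the aryl ring stands at the outer end of the vinyl group.

How are the two ends of this chain related? Counted from C9 through C5, O6, C7 and C1 to C3, the chain holds six atoms. A carbon-carbon double bond stands at one end, a triple bond at the other, and the single bond O6-C7 in the middle.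

What has become of these atoms in the product? C9 now bears four different groups: hydrogen, the aryl ring, C5 and C3. C5 and O6 make up an aldehyde group, and O6 has lost its bond to C7. C3, C1 and C7 make up an allene with a methylene end at C7.

Which bonds change on the way? C9-C3 forms and O6-C7 breaks. C5-O6 and C7-C1 each rise to a double bond, C9-C5 drops to a single bond, and C1-C3 drops from a triple to a double bond. At the saddle point the reacting atoms form a ring of six atoms, and each bond of that ring is one of these six. The nitro group and the benzene ring keep all their bonds as drawn. This is a Claisen rearrangement of a propargyl vinyl ether.

How high is the saddle point between these two structures?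

Each number in a solvent rests on single points at the gas-phase geometries, in electronic energy at B3LYP-D3(BJ)/def2-SVP, and is set against the gas phase; the barrier is counted from the minimum at the reactant end of the path; up to 0.5 kcal/mol counts as about the same. The calculation finds a barrier of 27.1 kcal/mol in the gas phase for this step.

In acetonitrile the conductor-like model raises the barrier by 1.0 kcal/mol and SMD raises it by 1.1 kcal/mol. In toluene the conductor-like model raises the barrier by 0.5 kcal/mol and SMD raises it by 0.4 kcal/mol: both count as about the same as in the gas phase. Acetonitrile and toluene leave the barrier about where the other does, 0.5 kcal/mol apart, both in the conductor-like model.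

By charge is meant the IAO charge. The labelled atoms are C9, C5, O6, C7, C1 and C3 of the chain as drawn, and at them C9-C3 forms, O6-C7 breaks, C5-O6 and C7-C1 rise to double bonds, C9-C5 drops to a single bond and C1-C3 drops from a triple to a double bond. Signs aside, the labelled atoms bear 0.17 e more charge at the transition state than at the reactant end of the path. Take 100 steps computed alike whose labelled atoms bear over 0.10 e more charge, signs aside, at the transition state: acetonitrile in the conductor-like model lowers the barrier in 64 of them, leaves it about the same in 20 and raises it in 16; this step is among the 16 with the higher barrier; in SMD acetonitrile raises this step's barrier.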